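Notes to self: what "the barrier" means for this step. Start with the structures. In `CO[C:3](C)=[C:4]=O`, a ketene, C3 carries a methoxy group and a methyl group, and C4 carries the terminal oxygen. In `FC(F)C[CH:9]=[O:6]`, an aldehyde, C9 carries a hydrogen and a methylene group that leads on to a difluoromethyl end, and O6 is doubly bonded to C9. The product is `CO[C@@:3]1(C)[C:4](=O)[O:6][C@H:9]1CC(F)F`. C3-C9 forms and C4-O6 forms. C3-C4 drops to a single bond, and C9-O6 drops to a single bond. The product is drawn with a four-membered ring.

This step has one saddle point, and I want its height. How high is it? Counted from where? What happens to the number when the geometries stay and the level of theory changes?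

For these notes, energies are given in electronic energy at ωB97M-V/def2-TZVP//B3LYP-D3(BJ)/def2-SVP in the gas phase, unless something else is named, and a barrier is counted from the separated molecules. The calculation gives this step a barrier of 19.6 kcal/mol in electronic energy above the separated molecules at ωB97M-V/def2-TZVP//B3LYP-D3(BJ)/def2-SVP in the gas phase.

Now a second place to start counting: the same saddle point carries a barrier of 24.8 kcal/mol in electronic energy above the complex of the two partners at ωB97M-V/def2-TZVP//B3LYP-D3(BJ)/def2-SVP in the gas phase.

How far apart do the two zeros lie at the level of the geometries? Counted from the complex of the two partners the barrier in electronic energy at B3LYP-D3(BJ)/def2-SVP in the gas phase is 7.6 kcal/mol higher than counted from the separated molecules. Keep basis-set superposition in mind: with a double-zeta basis, partners that sit close use each other's basis functions, so the complex and the saddle point both come out a few kcal/mol too low relative to the separated molecules.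

Now the zero goes back to the separated molecules, and the level is what changes. Side by side, keeping the structures of the saddle point and of the minima on both sides as B3LYP-D3(BJ)/def2-SVP gave them, the barrier in electronic energy above the separated molecules in the gas phase is 12.9 kcal/mol at B3LYP-D3(BJ)/def2-SVP, 16.1 kcal/mol at M06-2X/6-31G(d), 20.2 kcal/mol at ωB97X-D/6-311+G(d,p), 21.1 kcal/mol at ωB97X-D/def2-TZVP and 19.6 kcal/mol at ωB97M-V/def2-TZVP.

Next, each shift against the level of the geometries. For the smallest basis in the series, in electronic energy in the gas phase, the change from B3LYP-D3(BJ)/def2-SVP to M06-2X/6-31G(d)//B3LYP-D3(BJ)/def2-SVP raises the barrier, counted from the separated molecules, by 3.2 kcal/mol. Next comes the first of the two other shifts: in electronic energy in the gas phase, the change from B3LYP-D3(BJ)/def2-SVP to ωB97X-D/6-311+G(d,p)//B3LYP-D3(BJ)/def2-SVP raises the barrier, counted from the separated molecules, by 7.3 kcal/mol. The remaining one: in electronic energy in the gas phase, the change from B3LYP-D3(BJ)/def2-SVP to ωB97X-D/def2-TZVP//B3LYP-D3(BJ)/def2-SVP raises the barrier, counted from the separated molecules, by 8.2 kcal/mol.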